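Seen from the structures alone, this case offers a forecaster the two drawn molecules, the list of bonds that change, and the level and medium to be used; it offers no energy, length or charge from any calculation. The reaction as drawn is `COC(=O)[C:8](S(C)(=O)=O)=[N+:6]=[N-:5].CC(=O)[C:7]#[CH:4]>>COC(=O)[C@:8]1(S(C)(=O)=O)[N:6]=[N:5][CH:4]=[C:7]1C(C)=O`. As drawn, from left to right, this step is a 1,3-dipolar cycloaddition of a diazo compound to an alkyne. Partner A is `COC(=O)[C:8](=[N+:6]=[N-:5])S(C)(=O)=O`, which bears N5, N6 and C8, and partner B is `[CH:4]#[C:7]C(C)=O`, which bears C4 and C7.

C8 carries the ester group and the methylsulfonyl group, C7 carries the acetyl group, and C4 is the terminal carbon of the alkyne. Two bonds form, C8-C7 and N5-C4, and they close a ring of five atoms in the drawn product. C8-N6 drops to a single bond, and C7-C4 drops from a triple to a double bond. In the drawn ring C8 is a saturated carbon that still bears both of its groups.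

The forecaster reasoned that the ester and methylsulfonyl groups would drain electron density from the dipole. It reasoned that the acetyl group would make C4 the electrophilic terminus of the alkyne. The forecaster concluded that both partners were deactivated toward each other and that the frontier-orbital gap would be large. It expected a limited pull toward the ring, since C8 would end as a quaternary carbon. It expected a further entropic cost from bringing two molecules together. The forecaster inferred its barrier from these points. The forecaster judged N5 to be the most accessible end and C4 the most electrophilic site. It expected N5-C4 to be the more advanced contact. It expected C8-C7 to be longer, since that bond would join two substituted carbons. It pictured a central transition state, since it judged the reaction neither strongly exothermic nor strongly endothermic.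

The calculation can now speak to these items in turn. What follows is free energy (low modes after Grimme, 1 atm) at ωB97M-V/def2-TZVP on geometries from B3LYP-D3(BJ)/def2-SVP in the gas phase wherever nothing else is named, with each barrier counted from the separated molecules. The opening question is the energy of distortion. The electronic distortion energy of partner A at B3LYP-D3(BJ)/def2-SVP in the gas phase, 23.4 kcal/mol, is larger than that of partner B, 10.4 kcal/mol. Set against that cost stands an electronic interaction energy of -25.5 kcal/mol between the two distorted partners at the transition state at B3LYP-D3(BJ)/def2-SVP in the gas phase. The 23.4 kcal/mol of electronic energy to distort partner A, the 10.4 kcal/mol of electronic energy to distort partner B and the electronic interaction energy of -25.5 kcal/mol between them add up to the barrier of 8.3 kcal/mol in electronic energy above the separated molecules at B3LYP-D3(BJ)/def2-SVP in the gas phase. The calculation then gives a barrier in free energy (low modes after Grimme, 1 atm) above the separated molecules at ωB97M-V/def2-TZVP//B3LYP-D3(BJ)/def2-SVP in the gas phase that comes to 31.0 kcal/mol. The blind forecast of 32.0 kcal/mol for the barrier in free energy (low modes after Grimme, 1 atm) above the separated molecules at ωB97M-V/def2-TZVP//B3LYP-D3(BJ)/def2-SVP in the gas phase came out 1.0 kcal/mol too high, which counts as a hit. The step as a whole carries a -30.2 kcal/mol reaction energy in free energy (low modes after Grimme, 1 atm) between the separate, relaxed molecules of the two sides at ωB97M-V/def2-TZVP//B3LYP-D3(BJ)/def2-SVP in the gas phase. At this level the reaction runs further downhill than the forecaster had judged.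

The geometry comes next. The optimised saddle point has C8-C7 at 2.24 Å at the transition state, and the forecast of 2.35 Å for C8-C7 came out 0.11 Å too long, which counts as a hit. The remaining new bond comes in with N5-C4 at 2.16 Å; the forecast of 2.20 Å for N5-C4 came out 0.04 Å too long, which counts as a hit. The closed ring then has C8-C7 at 1.48 Å at the product end of the path and N5-C4 at 1.42 Å.

What remains is the character of the saddle point. The bond orders are of Wiberg's kind, in the IAO basis and the charges are IAO charges, at B3LYP-D3(BJ)/def2-SVP. The path has a single stage, and along the path C8-C7 and N5-C4 change together. Charge passes between the molecules: partner A has given up 0.05 e of charge at the transition state, and partner B has taken up 0.05 e of charge at the transition state. The forming bonds show a C8-C7 bond order of 0.30 at the transition state and an N5-C4 bond order of 0.33. Within the partners the calculation has a C8-N6 bond order of 1.26, a C7-C4 bond order of 2.47 and an N6-N5 bond order of 2.27. How far have the new bonds come? On average the two forming bonds stand at 29% of their change in bond order, and N5-C4 and C8-C7 are about equally far along at the transition state. The blind forecast that the transition state would be central does not hold: the transition state is early.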